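`CC(=O)c1ccc(/[CH:1]=[S+:8]/[O-:6])cc1.CC(=O)[C:9]#[CH:3]`

Two bonds have to be made: C1-C9 forms between a carbon that bears an aryl group and the substituted carbon of a triple bond, and O6-C3 forms between a negatively charged oxygen and the terminal carbon of that triple bond. In the same step C1-S8 drops to a single bond, and C9-C3 drops from a triple to a double bond.

One reactant, `CC(=O)c1ccc(/[CH:1]=[S+:8]/[O-:6])cc1`, contains the three-atom chain C1, S8, O6. C1 is doubly bonded to S8, S8 carries a formal positive charge, and O6, bound to S8 alone, carries a formal negative charge. C1 bears one hydrogen and a benzene ring; as drawn, that ring stands trans to O6 across the carbon-sulfur double bond. Para to C1, the benzene ring carries an acetyl group. The other reactant, `CC(=O)[C:9]#[CH:3]`, is a terminal alkyne: C3 bears one hydrogen, and C9 bears a second acetyl group, whose carbonyl carbon is bonded directly to C9.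

The product, `CC(=O)c1ccc([C@@H:1]2[S:8][O:6][CH:3]=[C:9]2C(C)=O)cc1`, is neutral and holds a five-membered ring, traced as C1, S8, O6, C3, C9 and back to C1. Sulfur and oxygen are neighbours in this ring. C1 is now a saturated stereocentre, drawn as a single configuration, and it keeps its hydrogen and its benzene ring, which still carries the para acetyl group. The one carbon-carbon double bond of the new ring joins C9 and C3. C9 keeps its acetyl group, which now stands on the ring next to C1; C3 keeps its hydrogen and is bonded to O6.

This reaction's class has a card, which rests on 49 reactions of our own computing; each is, as drawn, a 1,3-dipolar cycloaddition of a sulfine (a thiocarbonyl oxide) to an alkyne, and has a path that joins its two ends; all of them are computed here along the path that bonds the substituted carbon of the alkyne to the carbon end of the dipole, and vary in the group trans to the oxygen on the thiocarbonyl S-oxide's hydrogen-bearing carbon and in the group on the triple bond. At ωB97M-V/def2-TZVP//B3LYP-D3(BJ)/def2-SVP in the gas phase, all energies are electronic; a barrier counts from the separated molecules. The card's median barrier is 16.8 kcal/mol, and eight of ten of its barriers lie between 14.8 kcal/mol and 23.4 kcal/mol. The card's test on itself: each member is left out in turn and given the median of the others; the mean absolute error is 2.6 kcal/mol, and 53% of the estimates lie within two kcal/mol. For this reaction the estimate, the median of the other members, is 16.9 kcal/mol. Computed for this reaction itself, the barrier is 13.7 kcal/mol. This barrier lies under the lower end of the span in which eight of ten of the card's barriers lie. The estimate is 3.2 kcal/mol too high; this miss is larger than the card's mean error, 2.6 kcal/mol. At the saddle point, C1-C9 measures 2.29 Å to 2.43 Å in eight of ten of the card's reactions, 2.35 Å by the card's estimate and 2.49 Å in the calculation; O6-C3 measures 1.92 Å to 2.09 Å in eight of ten of the card's reactions, 2.02 Å by the card's estimate and 1.87 Å in the calculation. The saddle point is early, judged by how far the bond changes have come.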